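The step to examine is `C1COC([C:5]#[N+:6][S-:2])O1.c1coc([CH:1]=[O:7])n1>>c1coc([C@H:1]2[C:5](C3OCCO3)=[N:6][S:2][O:7]2)n1`. On one side stands `[S-:2][N+:6]#[C:5]C1OCCO1`: the chain C5, N6, S2 has a formal positive charge on N6 and a formal negative charge on S2, and its carbon end, C5, bears a dioxolane ring, joined through the ring carbon that lies between the two ring oxygen atoms. On the other side stands `[O:7]=[CH:1]c1ncco1`, an aldehyde whose carbonyl carbon C1 sits on an oxazole ring, at the ring carbon flanked by the ring oxygen and the ring nitrogen. The two ends of the chain meet the two atoms of the carbonyl group: C5-C1 forms and S2-O7 forms, closing a ring of five atoms, C1, C5, N6, S2 and O7. C1-O7 drops to a single bond, and C5-N6, drawn triple on the left, is drawn double on the right. In the product as drawn, C1 bears the oxazole ring and C5 the dioxolane ring. As drawn, from left to right, this step is a 1,3-dipolar cycloaddition of a nitrile sulfide to a carbonyl group. This way round is one of two ways in which these two partners could add; calculation alone does not settle which way such partners take in an experiment.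

The saddle point and the minima on both sides were optimised at B3LYP-D3(BJ)/def2-SVP, and every other level discussed here is a single point on those geometries. How high is the barrier of this one saddle point at each level, and how far apart do the levels stand? What reaction energy belongs to each of them? Here the level is B3LYP-D3(BJ)/def2-SVP in the gas phase, energies are told in electronic energy and a barrier is measured from the separated molecules, save where something else is named.

Take the shifts one level at a time. In the calculation, going from B3LYP-D3(BJ)/def2-SVP to B3LYP/6-31G(d)//B3LYP-D3(BJ)/def2-SVP, in electronic energy in the gas phase, raises the barrier, counted from the separated molecules, by 9.4 kcal/mol. Next in line, going from B3LYP-D3(BJ)/def2-SVP to B3LYP-D3(BJ)/def2-TZVP//B3LYP-D3(BJ)/def2-SVP, in electronic energy in the gas phase, raises the barrier, counted from the separated molecules, by 3.2 kcal/mol. Another functional enters with the following pair of levels, and the single point on the smaller basis comes with this computed shift: going from B3LYP-D3(BJ)/def2-SVP to M06-2X/6-31G(d)//B3LYP-D3(BJ)/def2-SVP, in electronic energy in the gas phase, raises the barrier, counted from the separated molecules, by 4.9 kcal/mol. On the same terms, going from B3LYP-D3(BJ)/def2-SVP to M06-2X/def2-TZVP//B3LYP-D3(BJ)/def2-SVP, in electronic energy in the gas phase, raises the barrier, counted from the separated molecules, by 6.6 kcal/mol. Finally, going from B3LYP-D3(BJ)/def2-SVP to ωB97X-D/def2-TZVP//B3LYP-D3(BJ)/def2-SVP, in electronic energy in the gas phase, raises the barrier, counted from the separated molecules, by 6.4 kcal/mol.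

Now the barriers themselves, in the same order. With the saddle point and the minima on both sides kept as optimised at B3LYP-D3(BJ)/def2-SVP, the barrier in electronic energy above the separated molecules in the gas phase comes to 8.6 kcal/mol at B3LYP-D3(BJ)/def2-SVP, 18.0 kcal/mol at B3LYP/6-31G(d), 11.8 kcal/mol at B3LYP-D3(BJ)/def2-TZVP, 13.5 kcal/mol at M06-2X/6-31G(d), 15.2 kcal/mol at M06-2X/def2-TZVP and 15.0 kcal/mol at ωB97X-D/def2-TZVP.

The two ends of the step remain. For the step as a whole, the calculation arrives at a -21.6 kcal/mol reaction energy between the separate, relaxed molecules of the two sides, in electronic energy at B3LYP-D3(BJ)/def2-SVP in the gas phase and a -12.0 kcal/mol reaction energy between the separate, relaxed molecules of the two sides, in electronic energy at B3LYP/6-31G(d)//B3LYP-D3(BJ)/def2-SVP in the gas phase. Next stand a -20.8 kcal/mol reaction energy between the separate, relaxed molecules of the two sides, in electronic energy at B3LYP-D3(BJ)/def2-TZVP//B3LYP-D3(BJ)/def2-SVP in the gas phase and a -26.9 kcal/mol reaction energy between the separate, relaxed molecules of the two sides, in electronic energy at M06-2X/6-31G(d)//B3LYP-D3(BJ)/def2-SVP in the gas phase. The series closes with a -27.2 kcal/mol reaction energy between the separate, relaxed molecules of the two sides, in electronic energy at M06-2X/def2-TZVP//B3LYP-D3(BJ)/def2-SVP in the gas phase and a -26.7 kcal/mol reaction energy between the separate, relaxed molecules of the two sides, in electronic energy at ωB97X-D/def2-TZVP//B3LYP-D3(BJ)/def2-SVP in the gas phase.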